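`C/[N+:1]([O-:9])=[CH:3]/c1cccc(Cl)c1.C/[CH:8]=[CH:6]/C=O`

The bonds to be made are C3-C8 and O9-C6, in the reaction `C/[N+:1]([O-:9])=[CH:3]/c1cccc(Cl)c1.C/[CH:8]=[CH:6]/C=O>>C[N:1]1[O:9][C@@H:6](C=O)[C@H:8](C)[C@H:3]1c1cccc(Cl)c1`. As drawn, from left to right, this step is a 1,3-dipolar cycloaddition of a nitrone to an alkene. In the same step, C3-N1 drops to a single bond and C8-C6 drops to a single bond. Read off the structures, N1 carries a methyl group and a positive formal charge, O9 carries a negative formal charge, and C3 carries a hydrogen and the chlorophenyl ring. On the other partner, C8 bears a methyl group and C6 bears the formyl group. The carbon with the aryl ring thus meets the carbon with the methyl group, the oxygen meets the carbon with the formyl group, and a five-membered ring of N1, O9, C6, C8 and C3 closes. In the drawn product, C3, C8 and C6 are stereocentres. The saddle point in question is an exo transition state, in which the formyl C=O is s-cis to the reacting C8-C6 double bond and the reacting atoms form a ring of five atoms.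

How high does this saddle point stand? Does its height remain one number when the kind of energy changes? What do the treatment of low modes and the standard state do to it? And what reaction energy waits at the end of the path?

Any height needs a convention: energies are given in electronic energy at ωB97M-V/def2-TZVP//B3LYP-D3(BJ)/def2-SVP in the gas phase and a barrier is counted from the separated molecules, unless something else is named. The climb to the saddle point comes out as a 17.1 kcal/mol barrier in electronic energy above the separated molecules at ωB97M-V/def2-TZVP//B3LYP-D3(BJ)/def2-SVP in the gas phase. Zero-point energy is the first term to enter, and it gives an 18.4 kcal/mol barrier in electronic energy with zero-point energy above the separated molecules at ωB97M-V/def2-TZVP//B3LYP-D3(BJ)/def2-SVP in the gas phase. The barrier, counted from the separated molecules, rises by 1.3 kcal/mol when electronic energy with zero-point energy takes the place of electronic energy at B3LYP-D3(BJ)/def2-SVP in the gas phase. Thermal terms enter with the enthalpy, which gives a 17.8 kcal/mol barrier in enthalpy above the separated molecules at ωB97M-V/def2-TZVP//B3LYP-D3(BJ)/def2-SVP in the gas phase. The barrier, counted from the separated molecules, moves by 0.7 kcal/mol when enthalpy takes the place of electronic energy at B3LYP-D3(BJ)/def2-SVP in the gas phase: the two values count as about the same.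

The activation quantity that enters the rate constant in transition-state theory is the gap between the transition state and the starting molecules with the temperature-times-entropy term included. Two further choices come with it, and each pairing yields its own number for this one saddle point. The harmonic treatment gives a 31.7 kcal/mol barrier in free energy (harmonic, 1 atm) above the separated molecules at ωB97M-V/def2-TZVP//B3LYP-D3(BJ)/def2-SVP in the gas phase. Its counterpart at the other standard state is a 29.8 kcal/mol barrier in free energy (harmonic, 1 M) above the separated molecules at ωB97M-V/def2-TZVP//B3LYP-D3(BJ)/def2-SVP in the gas phase. The other treatment of low modes gives a 32.4 kcal/mol barrier in free energy (low modes after Grimme, 1 atm) above the separated molecules at ωB97M-V/def2-TZVP//B3LYP-D3(BJ)/def2-SVP in the gas phase. Its counterpart at the other standard state is a 30.6 kcal/mol barrier in free energy (low modes after Grimme, 1 M) above the separated molecules at ωB97M-V/def2-TZVP//B3LYP-D3(BJ)/def2-SVP in the gas phase. The barrier, counted from the separated molecules, rises by 15.3 kcal/mol when free energy (low modes after Grimme, 1 atm) takes the place of electronic energy at B3LYP-D3(BJ)/def2-SVP in the gas phase.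

The step shows a reaction energy of -23.1 kcal/mol in electronic energy between the minima at the two ends of the path at ωB97M-V/def2-TZVP//B3LYP-D3(BJ)/def2-SVP in the gas phase. The path has a reaction energy of -13.1 kcal/mol in electronic energy between the minima at the two ends of the path at B3LYP-D3(BJ)/def2-SVP in the gas phase.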